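As drawn, the alkene `[CH2:8]=[CH:6]CC#N` carries its double bond at the chain end: C8 is a terminal methylene carbon, and C6 bears one hydrogen and the methylene group that leads on to the cyano group. The peracid `C[C:3](=[O:5])[O:9][OH:1]` holds a methyl group on the carbonyl carbon C3, which is double-bonded to O5 and single-bonded to O9; O9 is joined to O1, and O1 carries H1. The labelled equation is `N#CC[CH:6]=[CH2:8].C[C:3](=[O:5])[O:9][OH:1]>>N#CC[C@@H:6]1[CH2:8][O:1]1.C[C:3]([OH:5])=[O:9]`.

Reading from one side to the other, O1 is handed to the alkene. The bonds C8-O1 and C6-O1 form, and a three-membered ring of two carbons and one oxygen results in `N#CC[C@@H:6]1[CH2:8][O:1]1`. The bond O1-O9 breaks, O1-H1 breaks, and H1-O5 forms, so that acetic acid `CC(=O)O` is released with the proton on the former carbonyl oxygen. C8-C6 and C3-O5 drop to single bonds, and C3-O9 rises to a double bond.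

The saddle point and the minima on both sides were optimised at B3LYP-D3(BJ)/def2-SVP; every other level enters as a single point on those structures. How high is the barrier of this step, and by how much does the number differ once the level is exchanged? For what comes next, the level is B3LYP-D3(BJ)/def2-SVP in the gas phase and the energies are given in electronic energy, unless something else is named; a barrier is counted from the separated molecules.

The shifts are taken in the order of the level names. Within the same functional family, in electronic energy in the gas phase, the change from B3LYP-D3(BJ)/def2-SVP to B3LYP/6-31G(d)//B3LYP-D3(BJ)/def2-SVP raises the barrier, counted from the separated molecules, by 1.4 kcal/mol (this shift includes the effect of dropping the dispersion correction). With the dispersion term kept, in electronic energy in the gas phase, the change from B3LYP-D3(BJ)/def2-SVP to B3LYP-D3(BJ)/6-31G(d)//B3LYP-D3(BJ)/def2-SVP lowers the barrier, counted from the separated molecules, by 1.7 kcal/mol. Turning to the next pair of levels, in electronic energy in the gas phase, the change from B3LYP-D3(BJ)/def2-SVP to PBE0-D3(BJ)/def2-SVP//B3LYP-D3(BJ)/def2-SVP raises the barrier, counted from the separated molecules, by 3.3 kcal/mol, and in electronic energy in the gas phase, the change from B3LYP-D3(BJ)/def2-SVP to PBE0-D3(BJ)/def2-TZVP//B3LYP-D3(BJ)/def2-SVP raises the barrier, counted from the separated molecules, by 4.5 kcal/mol. For the remaining level, in electronic energy in the gas phase, the change from B3LYP-D3(BJ)/def2-SVP to ωB97X-D/6-311+G(d,p)//B3LYP-D3(BJ)/def2-SVP raises the barrier, counted from the separated molecules, by 8.1 kcal/mol.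

The barriers themselves belong to this one saddle point only: keeping the structures of the saddle point and of the minima on both sides as B3LYP-D3(BJ)/def2-SVP gave them, the barrier in electronic energy above the separated molecules in the gas phase is 15.6 kcal/mol at B3LYP-D3(BJ)/def2-SVP, 17.1 kcal/mol at B3LYP/6-31G(d), 13.9 kcal/mol at B3LYP-D3(BJ)/6-31G(d), 18.9 kcal/mol at PBE0-D3(BJ)/def2-SVP, 20.1 kcal/mol at PBE0-D3(BJ)/def2-TZVP and 23.8 kcal/mol at ωB97X-D/6-311+G(d,p).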